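The forecaster thought first of the two unequal ends of the dipole in `C/[N+:9]([CH2-:7])=[CH:2]/[C:3](C)=O.C[C:1](CO)=[CH2:6]>>C[N:9]1[CH2:7][CH2:6][C@:1](C)(CO)[C@H:2]1[C:3](C)=O`. The step drawn here, read from left to right, is a 1,3-dipolar cycloaddition of an azomethine ylide to an alkene. Partner A is `[CH2-:7]/[N+:9](C)=[CH:2]\[C:3](C)=O`, which bears C2, C3, C7 and N9, and partner B is `[CH2:6]=[C:1](C)CO`, which bears C1 and C6.

What do the structures show before any energy enters? In partner A, N9 stands between C7 and C2. C7 is a bare methylene end, and C2 carries one hydrogen and the acetyl group, whose carbonyl carbon is C3. In partner B, C1 bears a methyl group and a hydroxymethyl group, while C6 is a terminal methylene carbon. Two bonds form, C2-C1 and C7-C6. The product `C[C:3](=O)[C@H:2]1[N:9](C)[CH2:7][CH2:6][C@:1]1(C)CO` holds a five-membered ring with one nitrogen. Its carbon C1 carries four carbon neighbours.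

Which end of the dipole should attack more readily? The forecaster reasoned that C7 was the more nucleophilic end, with no substituent on it. It argued that the acetyl group would pull charge onto its oxygen and leave C2 the less nucleophilic end. The forecaster judged that C2 would also be encumbered by that group. The forecaster pictured the methyl and hydroxymethyl groups on C1 pushing against the acetyl-bearing C2.

What should that mean for the two new bonds? The forecaster expected C7-C6 to be well advanced at the transition state, since it would join the two best matched atoms. It expected C2-C1 to lag well behind. The forecaster concluded that the transition state should lie early on the way to the ring, given the long distance expected for C2-C1.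

How high should the climb be? The forecaster reasoned that an unactivated alkene should make the addition harder. It argued that a quaternary carbon forming at C1 should add to the cost, and that the reactivity of azomethine ylides should keep the barrier in bounds.

What does the calculation locate? It has a transition state with a single imaginary frequency of 368i cm-1, and the path has a single stage. This transition state is exo, with methyl as the reference group on the alkene, and s-cis at the carbonyl group on C2.

How long are the two forming bonds there? The optimised structure has C7-C6 measuring 2.10 Å at the transition state. The forecast of 2.18 Å for C7-C6 proved 0.08 Å too long, which counts as a hit. The companion bond is C2-C1 measuring 2.68 Å. The forecast of 2.50 Å for C2-C1 proved 0.18 Å too short. The closed ring has C2-C1 measuring 1.60 Å at the product end of the path and C7-C6 measuring 1.53 Å.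

Which pair of frontier orbitals lies closer? The energies come in here, and unless the sentence names something else, read every energy as electronic energy at ωB97M-V/def2-TZVP on geometries from B3LYP-D3(BJ)/def2-SVP in the gas phase and every barrier as measured from the separated molecules. Partner A has the HOMO of partner A at -5.2 eV at B3LYP-D3(BJ)/def2-SVP and the LUMO of partner A at -1.3 eV at B3LYP-D3(BJ)/def2-SVP. Partner B has the HOMO of partner B at -6.9 eV at B3LYP-D3(BJ)/def2-SVP and the LUMO of partner B at 0.3 eV at B3LYP-D3(BJ)/def2-SVP. The gap from the HOMO of partner A to the LUMO of partner B at B3LYP-D3(BJ)/def2-SVP, 5.5 eV, and the gap from the HOMO of partner B to the LUMO of partner A at B3LYP-D3(BJ)/def2-SVP, 5.6 eV, are about the same.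

What does it cost to bring the partners into shape? The electronic distortion energy of partner A at B3LYP-D3(BJ)/def2-SVP in the gas phase, 12.0 kcal/mol, and that of partner B, 12.2 kcal/mol, are about the same. Set against this stands an electronic interaction energy of -24.6 kcal/mol between the two distorted partners at the transition state at B3LYP-D3(BJ)/def2-SVP in the gas phase.

Where does the step end, and how high is the climb on the way? The calculation closes the step with a reaction energy of -57.7 kcal/mol at ωB97M-V/def2-TZVP//B3LYP-D3(BJ)/def2-SVP in the gas phase, in electronic energy, between the separate, relaxed molecules of the two sides. The climb to the saddle point comes out as a 6.3 kcal/mol barrier at ωB97M-V/def2-TZVP//B3LYP-D3(BJ)/def2-SVP in the gas phase, in electronic energy, above the separated molecules. The blind forecast of 14.5 kcal/mol for the barrier in electronic energy above the separated molecules at ωB97M-V/def2-TZVP//B3LYP-D3(BJ)/def2-SVP in the gas phase proved 8.2 kcal/mol too high.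

How far have the bonds come at the saddle point? By bond order is meant the Wiberg bond order in the IAO basis, by charge the IAO charge, at B3LYP-D3(BJ)/def2-SVP. The bond order of C2-C1 at the transition state, 0.20, is smaller than that of C7-C6, 0.44. Inside the partners, the same structure has C1-C6 with a bond order of 1.50 at the transition state, C7-N9 with a bond order of 1.32 and C2-C3 with a bond order of 1.21. C2-C1 has made 21% of its change in bond order, and C7-C6 has made 43% of its change in bond order. Along the path C2-C1 lags behind C7-C6. In the motion across the saddle point, of the stretching of the two forming bonds in the imaginary mode, C7-C6 makes up 77%. The two forming bonds have made 32% of their change in bond order on average at the transition state. The blind forecast that the transition state would be early holds: this is an early transition state.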